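`O=[N+]([O-])c1ccc(/[CH:2]=[CH:3]/[O:1][CH2:8][C:5]#[CH:6])cc1>>O=[N+]([O-])c1ccc([C@H:2]([CH:6]=[C:5]=[CH2:8])[CH:3]=[O:1])cc1`

`COc1ccc(/[CH:2]=[CH:3]/[O:1][CH2:8][C:5]#[CH:6])cc1>>COc1ccc([C@H:2]([CH:6]=[C:5]=[CH2:8])[CH:3]=[O:1])cc1`

Read from left to right, both reactions drawn here are of one class: each is a propargyl Claisen-type [3,3]-sigmatropic rearrangement to an allene.

Both reactions use the same chain of six atoms. In the 4-nitrophenyl member and in the 4-methoxyphenyl member alike, the reactant is an ether in which O1 joins the alkene carbon C3 to the methylene carbon C8. C8 carries the alkyne carbon C5, which is triply bonded to the terminal carbon C6. C3 is doubly bonded to C2, and C2 bears a para-substituted phenyl ring. In each reaction C2-C6 forms and O1-C8 breaks, and the reacting atoms C2, C3, O1, C8, C5 and C6 form a ring of six atoms at the transition state. In the same step C3-O1 rises to a double bond, C8-C5 rises to a double bond, C2-C3 drops to a single bond and C5-C6 drops to a double bond. The one change between the members lies in the aryl group on C2, an atom that gains a bond. The 4-nitrophenyl member has a nitro group and the 4-methoxyphenyl member a methoxy group, each on the ring carbon opposite the one bonded to C2. Each product is an aldehyde with its carbonyl group at C3 and O1. Its C2 carries hydrogen, the aryl ring, the aldehyde carbon C3 and the allene C6, C5 and C8.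

The zero of both barriers is the reactant at its lowest located minimum; no structure is optimised anew for the other kind of energy: geometries and harmonic frequencies are those of B3LYP-D3(BJ)/def2-SVP; gaps of 1.0 kcal/mol or less are left uncalled; the level B3LYP-D3(BJ)/def2-SVP and the gas phase apply to every barrier here; to get the zero-point-corrected energy, the harmonic vibrations' zero-point energy is added to the electronic energy. In electronic energy the calculation gives 27.6 kcal/mol for the 4-nitrophenyl member and 26.2 kcal/mol for the 4-methoxyphenyl member; the gap is 1.4 kcal/mol, and the lower barrier is the 4-methoxyphenyl member's. The barriers in the zero-point-corrected energy are 25.4 kcal/mol for the 4-nitrophenyl member and 24.2 kcal/mol for the 4-methoxyphenyl member; the 4-methoxyphenyl member's is the lower by 1.2 kcal/mol. From electronic energy to the zero-point-corrected energy the 4-nitrophenyl member's barrier moves by -2.2 kcal/mol and the 4-methoxyphenyl member's by -2.0 kcal/mol; the gap between the two, counted as the 4-methoxyphenyl member's barrier less the 4-nitrophenyl member's, changes from -1.4 kcal/mol to -1.2 kcal/mol, by 0.2 kcal/mol. Among 80 counted pairs that 55 reactions of the class form, a gap moves by 0.2 kcal/mol in the median where a barrier moves by 2.0 kcal/mol (sizes alone), and by 0.4 kcal/mol or less in eight pairs of ten; of the 65 pairs whose gap is called in electronic energy, the order in the zero-point-corrected energy is the same in 64, the reverse in none and too close to call in 1; this pair is one of those counted. Should a further pair of this class come up, the gap in electronic energy carries over to the zero-point-corrected energy as it is, within 0.4 kcal/mol in eight cases of ten; the barriers themselves move at least twice as far: 2.0 kcal/mol in the median against 0.2 kcal/mol; what is counted is what the change of the kind of energy does to a pair's gap, not the error of the harmonic treatment. For this pair the gap's move is 0.2 kcal/mol: within the 0.4 kcal/mol that covers eight cases of ten; the pair's order holds: the 4-methoxyphenyl member has the lower barrier in electronic energy and in the zero-point-corrected energy.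

How often such an estimate holds was counted on some computed cases of the class; for further cases it may hold less often.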